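I begin with what the forecaster could see. It saw the structures, the bonds that change, the level and the medium. It saw no number of the calculation. I put myself in that seat and read the drawing.

The reactant is `O=[C:2]([NH:4][CH:3]([OH:5])[NH2:6])[CH3:7]`. C3 carries H3, the hydroxyl oxygen O5, the amino nitrogen N6 and the amide nitrogen N4. N4 is bonded to the carbonyl carbon C2. C2 carries the methyl carbon C7. On the product side I count three molecules: `[OH:5][C-:3]=[NH2+:6]`, `[CH4:7]` and `O=[C:2]=[NH:4]`. I commit to the bookkeeping. C3-N4 breaks. C7-C2 breaks. C3-H3 breaks. C7-H3 forms. The reacting atoms C3, N4, C2, C7 and H3 close a ring of five atoms at the saddle point.

Now the forecast. The forecaster reasoned that several strong single bonds are given up while only one comes back. It thought that the hydrogen would have to reach a methyl carbon not attached to its own carbon, and that this would demand an awkward, many-centred arrangement. The forecaster judged the carbene fragment to be a costly product. On the barrier it therefore expected a very large value. The forecaster held that costly products should give a transition state that looks like them. It expected C3-N4 to be largely broken and strongly stretched. It expected C7-H3 to be approaching a normal length for such a bond. The forecaster guessed a late transition state.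

Next, what the calculation gives. I take geometry before energy. The saddle point shows lengths of 1.53 Å for C7-H3 and 1.28 Å for C3-H3 and 2.35 Å for C7-C2 and 2.36 Å for C3-N4 at the transition state. For the hydrogen between its two carbons, C7-H3 at the transition state, 1.53 Å, is longer than C3-H3, 1.28 Å.

How far has each bond come? A convention is needed here: bond orders are Wiberg bond orders in the IAO basis and charges are IAO charges, at B3LYP-D3(BJ)/def2-SVP on the data set's geometries. For the two heavy-atom bonds the calculation gives C7-C2 with a bond order of 0.27 at the transition state and C3-N4 with a bond order of 0.14. For the two bonds to H3 it gives C7-H3 with a bond order of 0.35 and C3-H3 with a bond order of 0.56. In shares of change: C7-C2 stands at 72% of its change in bond order, and C3-N4 stands at 86% of its change in bond order. For the hydrogen: C7-H3 stands at 35% of its change in bond order, and C3-H3 stands at 39% of its change in bond order. I set the heavy-atom bonds against the bonds to H3: at the transition state, C7-C2 is further along than C7-H3, and at the transition state, C3-H3 is less advanced than C3-N4. On average, the four forming and breaking bonds have made 58% of their change in bond order on average at the transition state. The methyl carbon draws my eye too, and the calculation gives a charge of -0.70 e on C7 beside a charge of 0.19 e on H3.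

Now I need energies, and a convention for them: unless something else is named, an energy here is an electronic energy at B3LYP-D3/TZVP in the gas phase, and a barrier is counted from the reactant as the data set optimised it on its own. The energies are the RGD1 data set's own, at B3LYP-D3/TZVP; the set assigned the saddle point to this reaction with a trained classifier and reports no path followed from it at a DFT level; bond orders and charges are ours, at B3LYP-D3(BJ)/def2-SVP on the data set's geometries. The calculation gives a 98.4 kcal/mol barrier in electronic energy at B3LYP-D3/TZVP in the gas phase (above the reactant as the data set optimised it on its own). Between the two sides it gives a reaction energy of 50.8 kcal/mol in electronic energy at B3LYP-D3/TZVP in the gas phase (between the molecules of the two sides, each as the data set optimised it on its own). For the way back it gives a reverse barrier of 47.6 kcal/mol in electronic energy at B3LYP-D3/TZVP in the gas phase (above the separate products, each as the data set optimised it on its own).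

Now the verdicts, item by item. On the height: the blind forecast of 82.0 kcal/mol for the barrier in electronic energy at B3LYP-D3/TZVP in the gas phase (above the reactant as the data set optimised it on its own) came out 16.4 kcal/mol too low. On the new bond to hydrogen: the blind forecast of 1.40 Å for C7-H3 at the transition state came out 0.13 Å too short, which counts as a hit. On the bond between the carbinol carbon and the amide nitrogen: the forecast of 2.05 Å for C3-N4 came out 0.31 Å too short. On the look of the saddle point: the blind forecast that the transition state would be late does not hold: this is a central transition state.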